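`C[C:5]1=[CH:6][CH2:8][S:3](=O)(=O)[CH2:4][CH:1]=[C:10]1C#N>>C/[C:5]([CH:6]=[CH2:8])=[C:10](\C#N)[CH:1]=[CH2:4].O=[S:3]=O`

`C[C:5]1=[CH:6][CH2:8][S:3](=O)(=O)[CH2:4][CH:1]=[C:10]1c1ccccc1Cl>>C/[C:5]([CH:6]=[CH2:8])=[C:10](\c1ccccc1Cl)[CH:1]=[CH2:4].O=[S:3]=O`

As drawn, from left to right, either reaction is a cheletropic loss of sulfur dioxide from a 2,7-dihydrothiepine 1,1-dioxide to a hexa-1,3,5-triene whose middle double bond is cis along the chain.

Same in both: a seven-membered ring of six carbons and one sulfur, with two oxygens on the sulfur. Note to self on the labels: the ring runs S3, C8, C6, C5, C10, C1, C4 and back to S3. C8 and C4 are the two methylene carbons bonded to sulfur, and C5 carries a methyl group in both reactants.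

The bond changes are also shared. Two bonds break, C8-S3 and C4-S3, and sulfur leaves with both its oxygens. The carbon chain then reorganises: C8-C6 rises to a double bond, C5-C10 rises to a double bond and C1-C4 rises to a double bond, while C6-C5 drops to a single bond and C10-C1 drops to a single bond.

One group differs, the one on C10. The cyano member has a cyano group there, attached through its carbon. The 2-chlorophenyl member has a benzene ring there, attached through a ring carbon, with chlorine on the neighbouring ring carbon. C10 has no bond to sulfur, but it is an atom whose two ring bonds both change order. It stands two bonds from C4 and three bonds from C8.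

The products are sulfur dioxide and an open-chain triene. C8 and C4 are its two methylene ends, the methyl group stays on C5 and the varied group stays on C10.

The two barriers have one kind of zero: the reactant at its lowest located minimum; the kind of energy and the medium stay the same throughout: electronic energy, in the gas phase; two barriers that lie 1.0 kcal/mol or less apart count as too close to call; no structure is optimised anew for either level: the geometries are those of B3LYP-D3(BJ)/def2-SVP.

At M06-2X/def2-TZVP, the cyano member has a barrier of 34.8 kcal/mol and the 2-chlorophenyl member one of 36.7 kcal/mol: the cyano member has the lower one, by 1.9 kcal/mol.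

The barriers at ωB97M-V/def2-TZVP are 37.7 kcal/mol for the cyano member and 39.5 kcal/mol for the 2-chlorophenyl member, a gap of 1.8 kcal/mol with the cyano member as the lower.

Between M06-2X/def2-TZVP and ωB97M-V/def2-TZVP the two barriers move by +2.9 kcal/mol (the cyano member) and +2.8 kcal/mol (the 2-chlorophenyl member); with its sign, as the 2-chlorophenyl member's barrier less the cyano member's, the gap reads +1.9 kcal/mol and then +1.8 kcal/mol: a move of 0.1 kcal/mol.

With 128 pairs of 92 reactions of this class counted, the median size of a barrier's move is 2.8 kcal/mol, that of a gap's move 0.1 kcal/mol; 0.2 kcal/mol or less holds for eight of ten gaps; where the gap is called at M06-2X/def2-TZVP, in 71 pairs, the order holds at ωB97M-V/def2-TZVP in 66, turns in none and is too close to call in 5; this pair is among those counted.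

Should a further pair of this class come up, the estimate of the gap at ωB97M-V/def2-TZVP is the gap at M06-2X/def2-TZVP, to within 0.2 kcal/mol in eight cases of ten; a barrier by itself moves by 2.8 kcal/mol in the median, at least twice as far as a gap (0.1 kcal/mol); what is counted is how the change of level carries through a pair, not the error of either level.

The gap of this pair moves by 0.1 kcal/mol, which lies within the 0.2 kcal/mol of eight in ten; the cyano member has the lower barrier at M06-2X/def2-TZVP and at ωB97M-V/def2-TZVP alike: the order holds.

How often such an estimate holds was counted on some computed cases of the class; for further cases it may hold less often.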